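In `N[NH:8][NH:6][CH2:7][CH:9]=O` a chain of three nitrogen atoms ends in a methylene group, C7, which carries a formyl carbon, C9. N8 stands in the middle of the nitrogen chain, bonded to a terminal amino group on one side and to N6 on the other. N6 in turn is bonded to C7, and C7 to C9. The products are `[NH:6]=[CH2:7]` and `N[NH:8][CH:9]=O`. Reading the two sides against each other gives the list of changes. N8-N6 breaks and C7-C9 breaks, which releases the two-atom unit of N6 and C7. N8-C9 forms, joining the formyl carbon to the nitrogen that keeps the amino group. C7-N6 rises to a double bond in the released fragment. The amino group on N8 and the oxygen on C9 stay where they are, and no hydrogen changes its place. The four atoms N8, N6, C7 and C9 are linked in a row in the reactant, and the new bond joins the two ends of that row. At the saddle point the reacting atoms accordingly form a ring of four atoms.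

The saddle point and the minima on both sides of it were optimised at B3LYP-D3(BJ)/def2-SVP; each of the remaining levels is a single point on those geometries. How high is the barrier of this step, and how far does the answer depend on the level that is asked? The convention comes before the numbers: unless something else is named, an energy here is an electronic energy at B3LYP-D3(BJ)/def2-SVP in the gas phase, and a barrier is counted from the minimum at the reactant end of the path. At the geometry's own level the calculation finds a barrier in electronic energy above the minimum at the reactant end of the path at B3LYP-D3(BJ)/def2-SVP in the gas phase that comes to 53.1 kcal/mol. For the change from reactant to products it yields a reaction energy in electronic energy between the minima at the two ends of the path at B3LYP-D3(BJ)/def2-SVP in the gas phase that comes to -26.4 kcal/mol. What remains when the dispersion term is left out of the level's name? The single points then show a barrier in electronic energy above the minimum at the reactant end of the path at B3LYP/def2-SVP//B3LYP-D3(BJ)/def2-SVP in the gas phase that comes to 52.9 kcal/mol. As for the shift, going from B3LYP-D3(BJ)/def2-SVP to B3LYP/def2-SVP//B3LYP-D3(BJ)/def2-SVP, in electronic energy in the gas phase, moves the barrier, counted from the minimum at the reactant end of the path, by 0.2 kcal/mol, which counts as about the same. The reaction energy appears as a reaction energy in electronic energy between the minima at the two ends of the path at B3LYP/def2-SVP//B3LYP-D3(BJ)/def2-SVP in the gas phase that comes to -28.1 kcal/mol. Two levels with another basis set remain. One of them has a barrier in electronic energy above the minimum at the reactant end of the path at M06-2X/def2-TZVP//B3LYP-D3(BJ)/def2-SVP in the gas phase that comes to 61.9 kcal/mol. Against the geometry's own level, going from B3LYP-D3(BJ)/def2-SVP to M06-2X/def2-TZVP//B3LYP-D3(BJ)/def2-SVP, in electronic energy in the gas phase, raises the barrier, counted from the minimum at the reactant end of the path, by 8.8 kcal/mol. With it comes a reaction energy in electronic energy between the minima at the two ends of the path at M06-2X/def2-TZVP//B3LYP-D3(BJ)/def2-SVP in the gas phase that comes to -22.9 kcal/mol. The other one returns a barrier in electronic energy above the minimum at the reactant end of the path at ωB97M-V/def2-TZVP//B3LYP-D3(BJ)/def2-SVP in the gas phase that comes to 60.7 kcal/mol. Its companion is a reaction energy in electronic energy between the minima at the two ends of the path at ωB97M-V/def2-TZVP//B3LYP-D3(BJ)/def2-SVP in the gas phase that comes to -23.7 kcal/mol. Here, going from B3LYP-D3(BJ)/def2-SVP to ωB97M-V/def2-TZVP//B3LYP-D3(BJ)/def2-SVP, in electronic energy in the gas phase, raises the barrier, counted from the minimum at the reactant end of the path, by 7.6 kcal/mol.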